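`[CH2:5]=[CH:4][CH:8]=[CH2:7].C[N:6](C)/[CH:2]=[CH:1]/C=O`

Two bonds have to be made: C5-C2 forms and C7-C1 forms. Nothing is marked as breaking. I write that down and go on.

The partners are the diene `[CH2:5]=[CH:4][CH:8]=[CH2:7]` and the alkene `C[N:6](C)/[CH:2]=[CH:1]/C=O`. C5 and C7 are the two methylene ends of the diene. C2 bears the dimethylamino nitrogen N6, and C1 bears the aldehyde group. In the product `C[N:6](C)[C@H:2]1[CH2:5][CH:4]=[CH:8][CH2:7][C@@H:1]1C=O` these carbons share a six-membered ring.

Now the bookkeeping inside the two molecules. C5-C4 drops to a single bond. C8-C7 drops to a single bond. C2-C1 drops to a single bond. C4-C8 rises to a double bond. N6-C2 is drawn single on both sides, so I give it no word of my own.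

The shape at the saddle point is next. Six of the seven labelled atoms form the ring of reacting atoms there. N6 stands outside that ring. The diene is s-cis and the approach is endo.

The saddle point and the minima on both sides were optimised at B3LYP-D3(BJ)/def2-SVP in the gas phase. Every other level is a single point on those geometries.

What do I want to know? How high is the barrier at the geometry's own level? By how much does that number differ at each of the other levels? What does each level say about the reaction energy?

I need a convention for the energies: what follows is electronic energy at B3LYP-D3(BJ)/def2-SVP in the gas phase wherever nothing else is named, with each barrier counted from the separated molecules.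

I take the shifts one level at a time. I stay with the same functional name for the opening one. Set against B3LYP-D3(BJ)/def2-SVP, B3LYP-D3(BJ)/def2-TZVP//B3LYP-D3(BJ)/def2-SVP raises the barrier, counted from the separated molecules, by 4.0 kcal/mol, both in electronic energy in the gas phase.

The next name in my order keeps that basis set. Set against B3LYP-D3(BJ)/def2-SVP, PBE0-D3(BJ)/def2-TZVP//B3LYP-D3(BJ)/def2-SVP moves the barrier, counted from the separated molecules, by 0.6 kcal/mol, which counts as about the same, both in electronic energy in the gas phase.

Then comes the third name. Set against B3LYP-D3(BJ)/def2-SVP, ωB97M-V/def2-TZVP//B3LYP-D3(BJ)/def2-SVP raises the barrier, counted from the separated molecules, by 5.4 kcal/mol, both in electronic energy in the gas phase.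

The remaining name appears with two basis sets, and I start with the one of the geometry. Set against B3LYP-D3(BJ)/def2-SVP, ωB97X-D/def2-SVP//B3LYP-D3(BJ)/def2-SVP raises the barrier, counted from the separated molecules, by 3.6 kcal/mol, both in electronic energy in the gas phase.

Its other basis set closes the shifts. Set against B3LYP-D3(BJ)/def2-SVP, ωB97X-D/def2-TZVP//B3LYP-D3(BJ)/def2-SVP raises the barrier, counted from the separated molecules, by 7.0 kcal/mol, both in electronic energy in the gas phase.

Now the reaction energies, for three of the levels. At the geometry's own level I find a -28.0 kcal/mol reaction energy in electronic energy between the separate, relaxed molecules of the two sides at B3LYP-D3(BJ)/def2-SVP in the gas phase. With the other basis set the calculation has a -21.4 kcal/mol reaction energy in electronic energy between the separate, relaxed molecules of the two sides at B3LYP-D3(BJ)/def2-TZVP//B3LYP-D3(BJ)/def2-SVP in the gas phase. The third entry is a -32.7 kcal/mol reaction energy in electronic energy between the separate, relaxed molecules of the two sides at ωB97M-V/def2-TZVP//B3LYP-D3(BJ)/def2-SVP in the gas phase.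

The barriers themselves remain: with the saddle point and the minima on both sides kept as optimised at B3LYP-D3(BJ)/def2-SVP, the barrier in electronic energy above the separated molecules in the gas phase comes to 21.0 kcal/mol at B3LYP-D3(BJ)/def2-SVP, 25.0 kcal/mol at B3LYP-D3(BJ)/def2-TZVP, 21.6 kcal/mol at PBE0-D3(BJ)/def2-TZVP, 26.5 kcal/mol at ωB97M-V/def2-TZVP, 24.6 kcal/mol at ωB97X-D/def2-SVP and 28.1 kcal/mol at ωB97X-D/def2-TZVP.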